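`CC(C)C(C)(C)[C:8]#[CH:6].C[S:1][OH:3]`

Which bonds have to be made and which broken among C8-H3, C6-S1 and O3-H3 in `CC(C)C(C)(C)[C:8]#[CH:6].C[S:1][OH:3]>>CC(C)C(C)(C)/[CH:8]=[CH:6]/[S@@:1](C)=[O:3]`?

The step drawn here, read from left to right, is a syn addition of a sulfenic acid to an alkyne over five centres, giving the vinyl sulfoxide.

The new bonds on the product side are C8-H3 and C6-S1, and the bond that is gone is O3-H3. H3 passes from O3 to C8, and S1 gains C6 as a new partner.

Which molecules stand on the two sides? On the left stands a terminal alkyne: C6 carries one hydrogen, and C8 carries an alkyl group whose attached carbon bears two methyl groups and an isopropyl group. Beside it stands the sulfenic acid, in which S1 carries a methyl group and O3, and O3 carries H3. On the right stands one molecule, the vinyl sulfoxide: C6 bears a hydrogen and S1, C8 bears the former H3 and the alkyl group, and S1 bears a methyl group and O3.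

What else differs between the two drawings? C8-C6, a triple bond in the alkyne, is drawn as a double bond in the product, with the alkyl group and S1 trans across it. The sulfur-oxygen link, single on the left, is drawn double on the right, and S1 is drawn as a stereocentre.

Only the level of the energy changes: the geometries are those of B3LYP-D3(BJ)/def2-SVP; each reaction energy is taken between the separate, relaxed molecules of the two sides; all energies are electronic energies in the gas phase. For this step the calculation gives a reaction energy of -25.3 kcal/mol at B3LYP-D3(BJ)/def2-SVP and of -31.6 kcal/mol at B3LYP-D3(BJ)/def2-TZVP: the reaction energy shifts by -6.3 kcal/mol. Over 289 counted steps of this class, the median shift is -5.9 kcal/mol and eight of ten fall between -6.6 kcal/mol and -4.5 kcal/mol; this step, one of those counted, lies inside that span. With a further step of this class in hand, take 5.9 kcal/mol off the value at B3LYP-D3(BJ)/def2-SVP, and the result estimates its reaction energy at B3LYP-D3(BJ)/def2-TZVP, with a margin of 1.4 kcal/mol (how far the span above reaches from its median); that margin is on the change of level alone. Worked on this step, -25.3 kcal/mol less 5.9 kcal/mol makes -31.2 kcal/mol; the value computed at B3LYP-D3(BJ)/def2-TZVP is -31.6 kcal/mol, a gap of 0.4 kcal/mol, inside the margin.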